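What did the forecaster have to work with? Two drawn molecules, the product, and the bonds that change. No energy, no distance, no bond order. I start from the same place.

Partner A is `C[C:3]#[N+:4][O-:6]`, which bears C3, N4 and O6, and partner B is `O=C1CCC[CH:8]=[C:5]1F`, which bears C5 and C8. In partner A a methyl group sits on C3, then comes N4 with a formal positive charge, then O6 with a formal negative charge. In partner B the ring has six atoms, with a keto group. C5 sits next to the carbonyl carbon and bears the fluorine. C8 is the other end of the ring's double bond and bears one hydrogen. The whole step is `C[C:3]#[N+:4][O-:6].O=C1CCC[CH:8]=[C:5]1F>>C[C:3]1=[N:4][O:6][C@@H:8]2CCCC(=O)[C@:5]12F`. Two new bonds: C3-C5 forms and O6-C8 forms. C5-C8 drops to a single bond. C3-N4 drops to a double bond. A new ring of five atoms closes and shares the C5-C8 edge with the old ring. Nothing is cut apart.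

Now the forecast. The forecaster reasoned that the carbonyl group pulls electron density out of the alkene and makes C8 the electrophilic end. It reasoned that O6 is the nucleophilic end of partner A, so the bond from O6 to C8 should be the shorter of the two at the saddle point. The forecaster expected the bond at C5 to be harder to make, since C5 would become a quaternary carbon carrying fluorine. It therefore expected C3-C5 to be the longer contact. For the barrier, the forecaster thought that such additions to enones cost a moderate amount. It expected the fluorine, the new quaternary centre and some loss of conjugation in the enone to add to that cost. On the position along the path, the forecaster pictured both bonds still beyond their final lengths but with pyramidalisation already going on, and it guessed a central transition state.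

Now the calculation. I take the geometry first. The reacting atoms form a ring of five atoms at the saddle point, and the optimised structure has a single imaginary frequency of 464i cm-1. The carbon-carbon contact comes with a C3-C5 distance of 2.18 Å at the transition state. The forecast of 2.35 Å for C3-C5 came out 0.17 Å too long. Then the oxygen end, where the same structure has an O6-C8 distance of 2.16 Å. On this second contact, the forecast of 2.10 Å for O6-C8 came out 0.06 Å too short, which counts as a hit. For scale I note the end of the path, with a C3-C5 distance of 1.52 Å at the product end of the path and an O6-C8 distance of 1.45 Å.

How far have the bonds come? I need a definition before I go on: the bond orders are of Wiberg's kind, in the IAO basis and the charges are IAO charges, at B3LYP-D3(BJ)/def2-SVP. With that settled, the bond order of C3-C5 at the transition state, 0.29, and that of O6-C8, 0.29, are about the same. As a share of the whole change, C3-C5 has made 31% of its change in bond order at the transition state, and O6-C8 has made 32% of its change in bond order. The old bonds are part of it too: I find a bond order of 1.45 for C5-C8 and a bond order of 2.11 for C3-N4. The measure of evenness over all changing bonds is a synchronicity of 0.98 at the transition state. That brings me to where the saddle point lies on the path. The blind forecast that the transition state would be central does not hold: this is an early transition state.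

Energies remain. One convention, said once: energies are given in electronic energy at ωB97X-D/def2-TZVP//B3LYP-D3(BJ)/def2-SVP in the gas phase, unless something else is named, and a barrier is counted from the complex of the two partners. What does each partner pay to reach its shape at the saddle point? In the calculation, the 22.8 kcal/mol of electronic energy to distort partner A, the 6.5 kcal/mol of electronic energy to distort partner B and the electronic interaction energy of -22.3 kcal/mol between them add up to the barrier of 7.0 kcal/mol in electronic energy above the separated molecules at B3LYP-D3(BJ)/def2-SVP in the gas phase. The end of the path comes next, with a -32.0 kcal/mol reaction energy in electronic energy between the minima at the two ends of the path at ωB97X-D/def2-TZVP//B3LYP-D3(BJ)/def2-SVP in the gas phase. Then the climb itself, which comes out as a 21.8 kcal/mol barrier in electronic energy above the complex of the two partners at ωB97X-D/def2-TZVP//B3LYP-D3(BJ)/def2-SVP in the gas phase. The blind forecast of 17.0 kcal/mol for the barrier in electronic energy above the complex of the two partners at ωB97X-D/def2-TZVP//B3LYP-D3(BJ)/def2-SVP in the gas phase came out 4.8 kcal/mol too low.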